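`CO[C:7]1=[C:1](C)[CH2:8][S:4](=O)(=O)[CH2:5]1>>CO[C:7]([C:1](C)=[CH2:8])=[CH2:5].O=[S:4]=O`

`COC(=O)O[C:7]1=[C:1](C)[CH2:8][S:4](=O)(=O)[CH2:5]1>>COC(=O)O[C:7]([C:1](C)=[CH2:8])=[CH2:5].O=[S:4]=O`

The two reactions shown share their class: either one, taken from left to right as drawn, is a cheletropic loss of sulfur dioxide from a 3-sulfolene to a diene.

One group separates the two reactions: the substituent on C7 is methoxy in the methoxy member and methoxycarbonyloxy in the methoxycarbonyloxy member. Both groups are attached to C7 through an oxygen. That oxygen bears a methyl in the methoxy member and a carbonyl carbon with its own methoxy in the methoxycarbonyloxy member. The left-hand side of each reaction is one molecule, a five-membered ring with a sulfur atom that carries two oxygens. The right-hand side of each is two molecules: an open-chain diene and sulfur dioxide. In both reactions, C8-S4 and C5-S4 break, and S4 leaves the ring with its two oxygens as the sulfur dioxide. C8-C1 rises to a double bond, C7-C5 rises to a double bond, and C1-C7 drops to a single bond. The changed group therefore stands on an atom whose bonds change. On the left-hand side, C7 is a ring carbon next to C5, which is bonded to S4. On the right-hand side, C7 is a diene carbon, with C5 as its methylene end and C1 as its neighbour in the chain. C8 lies two bonds from C7 on both sides.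

Which member has the lower, that is the more negative, reaction energy is said only for differences above 1.0 kcal/mol; for both members the reaction energy is taken between the separate, relaxed molecules of the two sides, right-hand side less left-hand side; only the medium changes; the reaction energies stay electronic and at B3LYP-D3(BJ)/def2-SVP; in the solvent model no structure is relaxed again: reactants and products stand as optimised in the gas phase.

In the gas phase the reaction energy of the methoxy member is 5.0 kcal/mol and that of the methoxycarbonyloxy member 8.6 kcal/mol; the two differ by 3.6 kcal/mol, with the methoxy member the lower.

In a conductor-like polarizable continuum model of acetonitrile, 8.5 kcal/mol is computed as the reaction energy of the methoxy member, 12.3 kcal/mol as that of the methoxycarbonyloxy member; the two differ by 3.8 kcal/mol, with the methoxy member the lower.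

On paper, the methoxycarbonyloxy member's reaction forwards and the methoxy member's backwards add up to an exchange, whose energy is the methoxycarbonyloxy member's reaction energy less the methoxy member's.

On going from the gas phase to the conductor-like model of acetonitrile the reaction energy of the methoxy member shifts by +3.5 kcal/mol, the one of the methoxycarbonyloxy member by +3.7 kcal/mol; the difference was +3.6 kcal/mol and becomes +3.8 kcal/mol: a change of 0.2 kcal/mol.

Within the class (365 counted pairs from 285 reactions), signs aside, the median is 3.2 kcal/mol for a reaction energy's shift and 0.5 kcal/mol for a difference's change, and 0.9 kcal/mol bounds the change in eight pairs out of ten; ranking is possible in the gas phase for 269 pairs: in the conductor-like model of acetonitrile the ranking comes out the same in 258, opposite in none, too close to call in 11; this pair is part of that count.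

For a pair of the class that was not counted, the difference in the gas phase is kept as the estimate in the conductor-like model of acetonitrile, with 0.9 kcal/mol either way covering eight cases out of ten; the ranking is kept in 258 of 269 ranked pairs; the 0.5 kcal/mol of a difference compares with 3.2 kcal/mol for a reaction energy on its own: at least double; the 0.9 kcal/mol reflects how the differences scatter, not how accurate the continuum model is.

Held against that rule, this pair's difference changes by 0.2 kcal/mol, within the rule's 0.9 kcal/mol; and the methoxy member keeps the lower reaction energy from the gas phase to the conductor-like model of acetonitrile.

How often such an estimate holds was counted on some computed cases of the class; for further cases it may hold less often.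

The def2-SVP basis is too small for the bonds of oxidised sulfur. B3LYP-D3(BJ)/def2-SVP puts the gas-phase reaction energies too low: on the same geometries ωB97M-V/def2-TZVP gives +14.5 kcal/mol for the methoxy member and +19.0 kcal/mol for the methoxycarbonyloxy member.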